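Bonds first. The step as drawn is `CC(C)[C@:5]1(C)[CH:7]=[CH:1][S:2]1>>CC(C)/[C:5](C)=[CH:7]/[CH:1]=[S:2]`. S2-C5 breaks. S2-C1 rises to a double bond. C7-C5 rises to a double bond. C1-C7 drops to a single bond. Nothing new forms between atoms that were apart. The reactant ring has four atoms, and the product is an open chain. The step drawn here, read from left to right, is a four-electron ring opening of a 2H-thiete.

Now the questions. How high is the saddle point above the reactant? Does that height stay put when I change the kind of energy? And where do I start the count?

I fix the terms before I touch a number: unless something else is named, an energy here is an electronic energy at ωB97M-V/def2-TZVP on geometries from B3LYP-D3(BJ)/def2-SVP in the gas phase, and a barrier is counted from the reactant at its lowest located minimum. I will take the kinds of energy one at a time and keep the same starting point until I have finished with them.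

Bare electronic energy comes first. The calculation gives a barrier in electronic energy above the reactant at its lowest located minimum at ωB97M-V/def2-TZVP//B3LYP-D3(BJ)/def2-SVP in the gas phase that comes to 29.9 kcal/mol.

I bring in the zero-point energy now. That brings me to a barrier in electronic energy with zero-point energy above the reactant at its lowest located minimum at ωB97M-V/def2-TZVP//B3LYP-D3(BJ)/def2-SVP in the gas phase that comes to 28.9 kcal/mol.

Next I write down a barrier in enthalpy above the reactant at its lowest located minimum at ωB97M-V/def2-TZVP//B3LYP-D3(BJ)/def2-SVP in the gas phase that comes to 28.8 kcal/mol.

Then comes free energy, with every vibration harmonic. I note a barrier in free energy (harmonic, 1 atm) above the reactant at its lowest located minimum at ωB97M-V/def2-TZVP//B3LYP-D3(BJ)/def2-SVP in the gas phase that comes to 28.5 kcal/mol.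

The low modes need a word. In the treatment after Grimme, each vibration's entropy lies between that of a harmonic oscillator and that of a free rotor, closer to the rotor the softer the vibration, while zero-point energy and enthalpy stay harmonic. With that treatment I get a barrier in free energy (low modes after Grimme, 1 atm) above the reactant at its lowest located minimum at ωB97M-V/def2-TZVP//B3LYP-D3(BJ)/def2-SVP in the gas phase that comes to 28.7 kcal/mol.

The last change is the standard state. With harmonic vibrations I reach a barrier in free energy (harmonic, 1 M) above the reactant at its lowest located minimum at ωB97M-V/def2-TZVP//B3LYP-D3(BJ)/def2-SVP in the gas phase that comes to 28.5 kcal/mol. With Grimme's treatment back in, I end on a barrier in free energy (low modes after Grimme, 1 M) above the reactant at its lowest located minimum at ωB97M-V/def2-TZVP//B3LYP-D3(BJ)/def2-SVP in the gas phase that comes to 28.7 kcal/mol.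

That settles the kinds of energy, and I turn to the starting point. The minimum at the reactant end of the path is a starting point of its own. On that footing I have a barrier in electronic energy above the minimum at the reactant end of the path at ωB97M-V/def2-TZVP//B3LYP-D3(BJ)/def2-SVP in the gas phase that comes to 29.1 kcal/mol.

Where does the step lead? At the end of the path I find a -2.7 kcal/mol reaction energy in electronic energy between the minima at the two ends of the path at ωB97M-V/def2-TZVP//B3LYP-D3(BJ)/def2-SVP in the gas phase. Next to it I set a -9.0 kcal/mol reaction energy in electronic energy between the minima at the two ends of the path at B3LYP-D3(BJ)/def2-SVP in the gas phase.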